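Which of the two new bonds in `C[C:1](C)=[N+:8]=[N-:2].FC(F)(F)[N:4]=[CH2:3]>>C[C:1]1(C)[N:8]=[N:2][N:4](C(F)(F)F)[CH2:3]1` gets going first, and how high is the barrier?

Let us name the two molecules and start with their frontier orbitals: partner A is `C[C:1](C)=[N+:8]=[N-:2]`, which bears C1, N2 and N8, and partner B is `[CH2:3]=[N:4]C(F)(F)F`, which bears C3 and N4. For partner A the calculation places the HOMO of partner A at -5.4 eV at B3LYP-D3(BJ)/def2-SVP and the LUMO of partner A at -1.0 eV at B3LYP-D3(BJ)/def2-SVP. Partner B has the HOMO of partner B at -8.4 eV at B3LYP-D3(BJ)/def2-SVP and the LUMO of partner B at -1.7 eV at B3LYP-D3(BJ)/def2-SVP. Which pairing of a filled orbital with an empty one lies closer? The gap from the HOMO of partner A to the LUMO of partner B at B3LYP-D3(BJ)/def2-SVP, 3.7 eV, is smaller than the gap from the HOMO of partner B to the LUMO of partner A at B3LYP-D3(BJ)/def2-SVP, 7.3 eV.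

Now the drawing. The step drawn here, read from left to right, is a 1,3-dipolar cycloaddition of a diazo compound to an imine. C1 is the diazo carbon and carries two methyl groups; N8 is the central nitrogen of the diazo group and N2 the terminal one. C3 is the methylene end of the imine, and N4, its nitrogen, carries the trifluoromethyl group. C1-C3 and N2-N4 are the two bonds that form, and they close a five-membered ring. C1-N8 drops to a single bond, and so does C3-N4. Bond orders are Wiberg bond orders in the IAO basis and charges are IAO charges, at B3LYP-D3(BJ)/def2-SVP. Do the two new bonds form at one pace, and does charge pass from one partner to the other?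

The saddle point, with a single imaginary frequency of 362i cm-1, is a ring of five reacting atoms showing lengths of 2.04 Å for C1-C3 and 2.39 Å for N2-N4 at the transition state. How far has each forming bond come? C1-C3 stands at 44% of its change in bond order, and N2-N4 stands at 18% of its change in bond order. Along the path C1-C3 changes before N2-N4, and the path runs in one stage. Among the bonds of the reactants, the optimised structure has C1-N8 with a bond order of 1.16 at the transition state and C3-N4 with a bond order of 1.49. Where between reactants and product does this structure lie? This is an early transition state, and the two forming bonds have made 31% of their change in bond order on average at the transition state. And the electrons? Partner A has given up 0.31 e of charge at the transition state, and partner B has taken up 0.31 e of charge at the transition state.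

That leaves the energy. Barriers are counted from the separated molecules; unless something else is named they are given in enthalpy, in the gas phase, at ωB97M-V/def2-TZVP//B3LYP-D3(BJ)/def2-SVP. For this step the calculation gives a barrier in enthalpy above the separated molecules at ωB97M-V/def2-TZVP//B3LYP-D3(BJ)/def2-SVP in the gas phase that comes to 3.4 kcal/mol. Where does the step end? The ring closure comes out with a -31.3 kcal/mol reaction energy in enthalpy between the separate, relaxed molecules of the two sides at ωB97M-V/def2-TZVP//B3LYP-D3(BJ)/def2-SVP in the gas phase.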